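`COC(=O)[c:6]1oc(=O)[cH:4][cH:5][cH:8]1.C[C:2]#[CH:9]`

The bonds to be made are C4-C9 and C6-C2; the bonds that change their order are C5-C8, C4-C5, C8-C6 and C9-C2, all read from the reaction as drawn: `COC(=O)[c:6]1oc(=O)[cH:4][cH:5][cH:8]1.C[C:2]#[CH:9]>>COC(=O)[C@:6]12OC(=O)[C@H:4]([CH:5]=[CH:8]1)[CH:9]=[C:2]2C`.

As drawn, from left to right, this step is a Diels-Alder reaction of a 2-pyrone with an alkyne.

What are the two molecules? The pyrone, `COC(=O)[c:6]1[cH:8][cH:5][cH:4]c(=O)o1`, is a six-membered ring of five carbons and one oxygen. The ring oxygen stands between C6 and the lactone carbonyl carbon, and that carbonyl carbon is bonded to C4. C4, C5 and C8 each carry one hydrogen, and C6 carries the methyl ester group. The alkyne, `[CH:9]#[C:2]C`, has a terminal carbon, C9, with one hydrogen, and an inner carbon, C2, with a methyl group.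

Which atoms react? The four ring carbons C4, C5, C8 and C6 make up the diene, and its two ends are C4 and C6. C4 binds C9, the end of the alkyne with the hydrogen. C6 binds C2, the end with the methyl group.

What happens to the bonds already present? No bond breaks. C4-C5 and C8-C6 drop to single bonds, C5-C8 rises to a double bond, and C9-C2 goes from a triple to a double bond.

What is new in the product, `COC(=O)[C@:6]12[CH:8]=[CH:5][C@H:4]([CH:9]=[C:2]1C)C(=O)O2`? A new six-membered carbon ring runs through C4, C5, C8, C6, C2 and C9, and the lactone link bridges C4 and C6. C4 now bears four single bonds, to hydrogen, the carbonyl carbon, C5 and C9. C6 now bears the ester group, the ring oxygen, C8 and C2.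

Geometries from B3LYP-D3(BJ)/def2-SVP; on them electronic energies in the gas phase, barriers from the separated molecules. From B3LYP-D3(BJ)/def2-SVP to ωB97M-V/def2-TZVP this step's barrier goes from 18.3 kcal/mol to 23.1 kcal/mol: by +4.8 kcal/mol. Eight of ten of the 163 steps of its class computed alike show a move between +4.0 kcal/mol and +7.1 kcal/mol, with a median of +4.7 kcal/mol: this step lies inside that span. For a next step of this class computed alike: add the class's median to the barrier at B3LYP-D3(BJ)/def2-SVP and allow for 2.4 kcal/mol: in eight of ten or more of these steps the sum lay that near the barrier at ωB97M-V/def2-TZVP. For this step the sum is 23.0 kcal/mol and the barrier at ωB97M-V/def2-TZVP 23.1 kcal/mol: 0.1 kcal/mol apart, within the allowance; with nothing added the two barriers lie 4.8 kcal/mol apart; this step is one of the 163 steps counted.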